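How close did a forecast made from the structures alone come to the calculation on this step?

Begin with what the forecaster could see: the two structures, the bonds that change, the level, the medium and what was asked. It could see no number of the calculation. The step drawn here, read from left to right, is a 1,3-dipolar cycloaddition of a nitrile oxide to an alkene. Partner A is `C=C[C:1]#[N+:6][O-:4]`, which bears C1, O4 and N6, and partner B is `COC(=O)[C:3]1=[CH:9]C(=O)C=CC1=O`, which bears C3 and C9.

Read the drawings slowly. Partner A is a short chain: a vinyl group on C1, C1 triple-bonded to a positively charged N6, and a negatively charged O4 at the end. Partner B is a six-membered ring with two ring carbonyl groups. In that ring C3 carries the ester group and is double-bonded to C9, which bears a hydrogen. Two bonds form, C1-C3 and O4-C9. C1, N6, O4, C9 and C3 then make up a five-membered ring fused to the six-membered one. The path in question is the one with a carbonyl group turned s-cis to the reacting double bond beside it.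

Now follow the forecaster's thinking. The forecaster reasoned that two flanking carbonyl groups and the ester group on C3 left the ring double bond strongly electron poor. It reasoned that the dipole would donate into that ring from its carbon end, which is probably mistaken, since the nucleophilic end of a nitrile oxide is the oxygen. The forecaster expected the carbon-carbon bond to be the shorter of the two new bonds at the transition state. It reasoned that C3 would resist a very short carbon-carbon distance. The carbon-oxygen bond was expected to stay clearly stretched. For the energy, the forecaster argued that a strongly exothermic reaction and a linear, easily distorted dipole would keep the barrier down. It expected the ester group and the twin carbonyls to ease the climb further. It concluded that the transition state would sit early, with both new bonds still long.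

Now to the calculation, starting with the saddle point itself. The path has a single stage, and the structure found there has a single imaginary frequency of 390i cm-1.

Take the carbon-carbon bond. The optimised structure has C1-C3 at 2.19 Å at the transition state. The forecast of 2.20 Å for C1-C3 was 0.01 Å too long, which counts as a hit.

Turn next to the carbon-oxygen bond. At the saddle point the calculation has O4-C9 at 2.12 Å. The forecast of 2.50 Å for O4-C9 was 0.38 Å too long. The guess that the carbon-carbon bond would be the shorter of the two at the transition state did not hold. The path ends with C1-C3 at 1.54 Å at the product end of the path and O4-C9 at 1.44 Å.

Then comes the energy. Unless something else is named, an energy here is an electronic energy at ωB97M-V/def2-TZVP on geometries from B3LYP-D3(BJ)/def2-SVP in the gas phase, and a barrier is counted from the separated molecules. Bending the two partners into their saddle-point shapes has a price, and the electronic distortion energy of partner A at B3LYP-D3(BJ)/def2-SVP in the gas phase, 21.6 kcal/mol, is larger than that of partner B, 5.9 kcal/mol. The 21.6 kcal/mol of electronic energy to distort partner A, the 5.9 kcal/mol of electronic energy to distort partner B and the electronic interaction energy of -25.1 kcal/mol between them add up to the barrier of 2.4 kcal/mol in electronic energy above the separated molecules at B3LYP-D3(BJ)/def2-SVP in the gas phase. Between the two ends of the step lies a reaction energy in electronic energy between the separate, relaxed molecules of the two sides at ωB97M-V/def2-TZVP//B3LYP-D3(BJ)/def2-SVP in the gas phase that comes to -42.1 kcal/mol. For the height of the climb, several levels can be set side by side. Keeping the structures of the saddle point and of the minima on both sides as B3LYP-D3(BJ)/def2-SVP gave them, the barrier in electronic energy above the separated molecules in the gas phase is 2.4 kcal/mol at B3LYP-D3(BJ)/def2-SVP, 7.2 kcal/mol at B3LYP-D3(BJ)/def2-TZVP, 8.1 kcal/mol at M06-2X/6-311+G(d,p) and 7.2 kcal/mol at ωB97M-V/def2-TZVP. The blind forecast of 11.0 kcal/mol for the barrier in electronic energy above the separated molecules at ωB97M-V/def2-TZVP//B3LYP-D3(BJ)/def2-SVP in the gas phase was 3.8 kcal/mol too high.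

What remains is the look of the transition state, and for that we need a measure of how much bonding has changed. Bond orders are Wiberg bond orders in the IAO basis and charges are IAO charges, at B3LYP-D3(BJ)/def2-SVP. The two new links stand as C1-C3 with a bond order of 0.30 at the transition state and O4-C9 with a bond order of 0.31. The three remaining changing bonds appear as C1-N6 with a bond order of 2.04, C3-C9 with a bond order of 1.43 and N6-O4 with a bond order of 1.39. As for progress, C1-C3 has made 31% of its change in bond order, and O4-C9 has made 33% of its change in bond order. The two forming bonds have made 32% of their change in bond order on average, with a synchronicity of 0.98 at the transition state. The blind forecast that the transition state would be early holds: this is an early transition state.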